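`C[C:2]([CH3:4])=[C:1](C)[C:3](C#N)=[O:6]>>C[C:2](=[CH2:4])/[C:1](C)=[C:3](/C#N)[OH:6]`

`C[C:2]([CH3:4])=[C:1](C)[C:3](C1CC1)=[O:6]>>C[C:2](=[CH2:4])/[C:1](C)=[C:3](/C1CC1)[OH:6]`

Read from left to right, both reactions drawn here are of one class: each is a [1,5] sigmatropic shift of hydrogen from a methyl group, cis to the carbonyl group, to the oxygen of an enone or enal, giving a dienol.

One group differs between the two structures: the cyano member has a cyano group on C3, and the cyclopropyl member has a cyclopropyl group there. Everything else is drawn alike. The cyano group is a carbon triple-bonded to a nitrogen; the cyclopropyl group is a saturated ring of three carbons, attached through one ring carbon.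

Each reactant has the double bond C2-C1 joined through C1-C3 to the carbonyl group, C3-O6. C2 bears two methyl groups, and one of them is C4, the carbon holding H4. C1 bears the third methyl group. In both reactions H4-O6 forms and H4-C4 breaks. C4-C2 rises to a double bond, C2-C1 drops to a single bond, C1-C3 rises to a double bond and C3-O6 drops to a single bond.

The varied group therefore sits on C3, next to O6, the atom that takes up H4. Its own atoms take part in none of the drawn bond changes. Each product is a dienol with a methylene end at C4 and a hydroxyl group, O6 with the former H4, on C3.

Which barrier is the lower is said only for gaps over 1.0 kcal/mol; the two barriers have the same kind of zero: the reactant at its lowest located minimum; the energies at both levels rest on the geometries optimised at B3LYP-D3(BJ)/def2-SVP; all barriers here are electronic energies in the gas phase.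

The cyano member's barrier stands at 25.6 kcal/mol and the cyclopropyl member's at 26.7 kcal/mol at B3LYP/def2-SVP; the gap is 1.1 kcal/mol, and the lower barrier is the cyano member's.

At B3LYP-D3(BJ)/def2-SVP the calculation gives 25.3 kcal/mol for the cyano member and 26.5 kcal/mol for the cyclopropyl member, a gap of 1.2 kcal/mol with the cyano member as the lower.

The change from B3LYP/def2-SVP to B3LYP-D3(BJ)/def2-SVP moves the cyano member's barrier by -0.3 kcal/mol and the cyclopropyl member's by -0.2 kcal/mol: the gap (the cyclopropyl member's barrier less the cyano member's) goes from +1.1 kcal/mol to +1.2 kcal/mol and so moves by 0.1 kcal/mol.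

Among 148 counted pairs that 120 reactions of the class form, a gap moves by 0.1 kcal/mol in the median where a barrier moves by 0.3 kcal/mol (sizes alone), and by 0.5 kcal/mol or less in eight pairs of ten; where the gap is called at B3LYP/def2-SVP, in 57 pairs, the order holds at B3LYP-D3(BJ)/def2-SVP in 47, turns in none and is too close to call in 10; the class's count takes in this pair too.

Where a further pair of the class comes in, the estimate of the gap at B3LYP-D3(BJ)/def2-SVP is the gap at B3LYP/def2-SVP, to within 0.5 kcal/mol in eight cases of ten; a single barrier is another matter: its median move, 0.3 kcal/mol, is at least twice the gap's, 0.1 kcal/mol; the 0.5 kcal/mol comes from the spread of the gaps' moves and says nothing of the error of either level.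

With 0.1 kcal/mol, the move of this pair's gap lies within the allowance of 0.5 kcal/mol; and the order stands: the lower barrier is the cyano member's at B3LYP/def2-SVP and at B3LYP-D3(BJ)/def2-SVP.

How often such an estimate holds was counted on some computed cases of the class; for further cases it may hold less often.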